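Let us start with the two molecules as they are drawn, and you can follow along atom by atom. The amine is `C[NH:5][CH3:4]`. Its nitrogen N5 carries one hydrogen, H5, a methyl group that stays out of the reaction, and the carbon C4. That carbon C4 is itself a methyl carbon, and one of its hydrogens is H4. The partner is `NN=[C:8]=[O:6]`. Here C8 sits in the middle of a cumulated pair of double bonds, with the oxygen O6 at one end and a nitrogen at the other, and that nitrogen carries an amino group.

Now look at the products, `C[N:5]=[CH2:4]` and `N/N=[CH:8]\[OH:6]`. What has moved? Two hydrogens, and both go from the amine to the partner. N5-H5 breaks and H5-C8 forms, which puts H5 on the central carbon. C4-H4 breaks and H4-O6 forms, which puts H4 on the oxygen. Left over in the amine, C4-N5 rises to a double bond. In the partner, C8-O6 drops to a single bond. Count the reacting atoms round: C4, H4, O6, C8, H5, N5. At the transition state they form a ring of six atoms.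

That leaves you with three questions. How high is the barrier? Where on the path does the transition state lie? And do the two bonds that the amine gives up change together or one after the other?

Two conventions are needed for the walk along the path. On energies: unless something else is named, an energy here is an electronic energy at B3LYP-D3(BJ)/def2-SVP in the gas phase, and a barrier is counted from the complex of the two partners. On bonding: by bond order is meant the Wiberg bond order in the IAO basis, by charge the IAO charge.

Take a point at the reactant end, and look at where the two hydrogens stand relative to the atoms they leave and the atoms they are going to. In the calculation, 1% into the stretch of the path in which the bonds change, the electronic energy at B3LYP-D3(BJ)/def2-SVP in the gas phase stands at 28.7 kcal/mol above the complex of the two partners; H5-C8 is 2.00 Å long (bond order 0.03), H4-O6 is 1.76 Å long (0.05), N5-H5 is 1.03 Å long (0.88), C4-H4 is 1.09 Å long (0.89).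

What do you look at next? Keep your eye on the same four bonds, and move on to the top of the profile. There, 59% into that stretch the energy stands at 61.0 kcal/mol; H5-C8 is 1.28 Å long (bond order 0.49), H4-O6 is 1.30 Å long (0.39), N5-H5 is 1.31 Å long (0.43), C4-H4 is 1.30 Å long (0.49).

So where is the saddle point? As computed, the transition state lies at 59% of the stretch of the path in which the bonds change. And by the state of the bonds themselves, judged by how far the bond changes have come, the transition state is central.

How high is it, then? The path's own summit is a barrier in electronic energy above the complex of the two partners at B3LYP-D3(BJ)/def2-SVP in the gas phase that comes to 61.0 kcal/mol. A single-point energy on the same geometries yields a barrier in electronic energy above the complex of the two partners at ωB97M-V/def2-TZVP//B3LYP-D3(BJ)/def2-SVP in the gas phase that comes to 68.3 kcal/mol.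

One question is still open, the one about the two bonds of the amine. For the profile as a whole, the path has a single stage. And for the two bonds, along the path N5-H5 and C4-H4 change together.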